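`C/[C:4](=[N:3]\c1ccc(C#N)cc1)[O:7][c:8]1ccccc1`

C4 carries a methyl group, a double bond to N3 and a single bond to O7. N3 bears a para-cyanophenyl ring, and O7 is bonded to C8, a carbon of an unsubstituted phenyl ring. The step as drawn is `C/[C:4](=[N:3]\c1ccc(C#N)cc1)[O:7][c:8]1ccccc1>>C[C:4]([N:3](c1ccc(C#N)cc1)[c:8]1ccccc1)=[O:7]`. C8-N3 forms and C8-O7 breaks, so the phenyl ring moves from oxygen to nitrogen. C4-N3 drops to a single bond and O7-C4 rises to a double bond. As drawn, from left to right, this step is a Chapman rearrangement.

The forecaster pictured an intramolecular attack of the lone pair of N3 on C8, with O7 as the leaving group. The forecaster reasoned that the unsubstituted phenyl ring offers no electron-withdrawing group to stabilise the negative charge that builds in the ring on attack at C8, so the addition there should be costly. The forecaster thought that the cyano group would pull electron density from the lone pair of N3 and dampen its nucleophilicity. Both effects should raise the barrier. The product amide should lie below the imidate, and the forecaster reasoned that conjugation of the amide nitrogen with the cyanophenyl ring would add to the gain.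

For the energies that follow, the level is ωB97M-V/def2-TZVP//B3LYP-D3(BJ)/def2-SVP in the gas phase and the energies are given in electronic energy, unless something else is named; a barrier is counted from the minimum at the reactant end of the path. The passage from the imidate to the saddle point costs a 44.6 kcal/mol barrier in electronic energy above the minimum at the reactant end of the path at ωB97M-V/def2-TZVP//B3LYP-D3(BJ)/def2-SVP in the gas phase. The blind forecast of 39.0 kcal/mol for the barrier in electronic energy above the minimum at the reactant end of the path at ωB97M-V/def2-TZVP//B3LYP-D3(BJ)/def2-SVP in the gas phase lies 5.6 kcal/mol under the calculated value.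

The first addition to the bare electronic energy is zero-point energy, which yields a 43.0 kcal/mol barrier in electronic energy with zero-point energy above the minimum at the reactant end of the path at ωB97M-V/def2-TZVP//B3LYP-D3(BJ)/def2-SVP in the gas phase. Enthalpy comes next, with a 42.9 kcal/mol barrier in enthalpy above the minimum at the reactant end of the path at ωB97M-V/def2-TZVP//B3LYP-D3(BJ)/def2-SVP in the gas phase. The harmonic treatment of free energy brings a 44.6 kcal/mol barrier in free energy (harmonic, 1 atm) above the minimum at the reactant end of the path at ωB97M-V/def2-TZVP//B3LYP-D3(BJ)/def2-SVP in the gas phase. Changing the standard state brings a 44.6 kcal/mol barrier in free energy (harmonic, 1 M) above the minimum at the reactant end of the path at ωB97M-V/def2-TZVP//B3LYP-D3(BJ)/def2-SVP in the gas phase. The treatment of low modes after Grimme places each vibration's entropy between that of a harmonic oscillator and that of a free rotor, closer to the rotor the softer the vibration, and keeps zero-point energy and enthalpy harmonic. This treatment yields a 43.7 kcal/mol barrier in free energy (low modes after Grimme, 1 atm) above the minimum at the reactant end of the path at ωB97M-V/def2-TZVP//B3LYP-D3(BJ)/def2-SVP in the gas phase. At the other standard state the calculation shows a 43.7 kcal/mol barrier in free energy (low modes after Grimme, 1 M) above the minimum at the reactant end of the path at ωB97M-V/def2-TZVP//B3LYP-D3(BJ)/def2-SVP in the gas phase. Going from electronic energy to electronic energy with zero-point energy at B3LYP-D3(BJ)/def2-SVP in the gas phase lowers the barrier, counted from the minimum at the reactant end of the path, by 1.6 kcal/mol, and going from electronic energy to enthalpy at B3LYP-D3(BJ)/def2-SVP in the gas phase lowers the barrier, counted from the minimum at the reactant end of the path, by 1.8 kcal/mol. Going from electronic energy to free energy (low modes after Grimme, 1 atm) at B3LYP-D3(BJ)/def2-SVP in the gas phase moves the barrier, counted from the minimum at the reactant end of the path, by 1.0 kcal/mol, which counts as about the same.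

Turning to the level of theory, on the geometries optimised at B3LYP-D3(BJ)/def2-SVP, the saddle point's and those of the minima on both sides, the barrier in electronic energy above the minimum at the reactant end of the path in the gas phase comes to 42.8 kcal/mol at B3LYP-D3(BJ)/def2-SVP, 46.8 kcal/mol at M06-2X/6-311+G(d,p), 47.4 kcal/mol at M06-2X/def2-TZVP, 42.2 kcal/mol at PBE0-D3(BJ)/def2-TZVP and 44.6 kcal/mol at ωB97M-V/def2-TZVP. Taking the functionals in turn, set against B3LYP-D3(BJ)/def2-SVP, M06-2X/6-311+G(d,p)//B3LYP-D3(BJ)/def2-SVP raises the barrier, counted from the minimum at the reactant end of the path, by 4.0 kcal/mol, both in electronic energy in the gas phase. Next, set against B3LYP-D3(BJ)/def2-SVP, M06-2X/def2-TZVP//B3LYP-D3(BJ)/def2-SVP raises the barrier, counted from the minimum at the reactant end of the path, by 4.6 kcal/mol, both in electronic energy in the gas phase. Finally, set against B3LYP-D3(BJ)/def2-SVP, PBE0-D3(BJ)/def2-TZVP//B3LYP-D3(BJ)/def2-SVP moves the barrier, counted from the minimum at the reactant end of the path, by 0.6 kcal/mol, which counts as about the same, both in electronic energy in the gas phase.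

The step ends in the amide `CC(=O)N(c1ccccc1)c1ccc(C#N)cc1`. The path shows a reaction energy in electronic energy between the minima at the two ends of the path at B3LYP-D3(BJ)/def2-SVP in the gas phase that comes to -13.8 kcal/mol. The same path shows a reaction energy in electronic energy between the minima at the two ends of the path at ωB97M-V/def2-TZVP//B3LYP-D3(BJ)/def2-SVP in the gas phase that comes to -12.6 kcal/mol. The blind forecast of -17.0 kcal/mol for the reaction energy in electronic energy between the minima at the two ends of the path at ωB97M-V/def2-TZVP//B3LYP-D3(BJ)/def2-SVP in the gas phase lies 4.4 kcal/mol under the calculated value.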